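Read from the left of `COC(=O)C[C:7]#[N+:3][S-:8].C[Se][CH:1]=[CH2:4]>>COC(=O)C[C:7]1=[N:3][S:8][CH2:4][C@H:1]1[Se]C`, the groups at the reacting atoms are these: C7 bears a methylene group that links it to a methyl ester, C1 bears a methylseleno group through its selenium atom, and C4 is an unsubstituted methylene end. The step drawn here, read from left to right, is a 1,3-dipolar cycloaddition of a nitrile sulfide to an alkene. The left side holds two separate molecules. One, `COC(=O)C[C:7]#[N+:3][S-:8]`, is the nitrile sulfide: its three-atom unit runs from C7 through N3 to S8, with a formal positive charge on N3 and a formal negative charge on S8, and C7-N3 is drawn as a triple bond. The other, `[CH2:4]=[CH:1][Se]C`, is methyl vinyl selenide, whose C1-C4 double bond is the alkene of the class. The right side holds one molecule, `COC(=O)C[C:7]1=[N:3][S:8][CH2:4][C@H:1]1[Se]C`, with a five-membered ring of C7, N3, S8, C4 and C1. Two bonds form: C7-C1 joins the carbon end of the nitrile sulfide to the selenium-bearing carbon, and S8-C4 joins its sulfur end to the methylene end. C1-C4 drops to a single bond. C7-N3 is drawn as a double bond in the ring. Neither formal charge appears on the right side, and no bond is drawn as broken. C1 is drawn on the right as a stereocentre of one configuration. The two reaction energies told here are taken between the separate, relaxed molecules of the two sides, as the product side's energy less the reactant side's; energies, geometries and harmonic frequencies alike come from B3LYP-D3(BJ)/def2-SVP, gas phase; the class is one in which two molecules become one; 298.15 K, every species an ideal gas at 1 atm. A correction of +18.1 kcal/mol leads from this step's reaction energy of -50.8 kcal/mol in electronic energy to -32.7 kcal/mol in free energy. +15.3 kcal/mol is the entropy term by itself: two freely moving molecules have become one, which trades translation and rotation for vibration; the rest of the correction, +2.8 kcal/mol, is zero-point energy and thermal enthalpy. Class aside, over 22,021 computed steps in which two molecules become one, none larger than 28 non-hydrogen atoms, the median of the corrections is +18.1 kcal/mol and four in five fall between +16.1 kcal/mol and +19.7 kcal/mol; for a step whose class is not counted, that gives: electronic reaction energy plus 18.1 kcal/mol, margin 2.0 kcal/mol. The margin is too narrow for some kinds of joining, though, whose correction is only about 15 kcal/mol. Among 792 counted steps of this class the median correction is +17.5 kcal/mol; +16.2 kcal/mol to +18.8 kcal/mol holds four in five; this step lies inside that range. The reaction energy in free energy of a further step of this class is estimated by its electronic reaction energy plus 17.5 kcal/mol, the margin being 1.3 kcal/mol, that range's farthest reach from its median; the two margins come from how far the corrections scatter; the error of the level itself is in neither. For this step the coarser estimate, -32.7 kcal/mol, meets the computed value to the tenth. Worked with the class's median, -50.8 kcal/mol plus 17.5 kcal/mol comes to -33.3 kcal/mol, 0.6 kcal/mol from the computed -32.7 kcal/mol, inside the class's margin of 1.3 kcal/mol; the nearer estimate is the coarser one.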